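`COC(OC)[C:1]1=[CH:3][CH:9]=[CH:7][C:8](C)(C)[S:4]1>>COC(OC)[C:1](/[CH:3]=[CH:9]\[CH:7]=[C:8](C)C)=[S:4]`

`CCO[C:1]1=[CH:3][CH:9]=[CH:7][C:8](C)(C)[S:4]1>>CCO[C:1](/[CH:3]=[CH:9]\[CH:7]=[C:8](C)C)=[S:4]`

Each of the two reactions drawn here, read from left to right, is a six-electron ring opening of a 2H-thiopyran, in which the bond from sulfur to the saturated ring carbon breaks, to an open-chain thiocarbonyl compound with a cis middle double bond.

One change separates the two drawings: the group on C1. In the dimethoxymethyl member, C1 carries a carbon that bears one hydrogen and two methoxy groups; in the ethoxy member, C1 carries the oxygen of an ethoxy group. Everything else is common to both. Each reactant has a six-membered ring of S4, C1, C3, C9, C7 and C8, with two ring double bonds, C3-C1 and C7-C9, and two methyl groups on C8.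

Now the bonds, the same for both members. S4-C8 breaks and the ring opens; nothing new is joined. S4-C1 rises to a double bond, as do C9-C3 and C8-C7. C3-C1 and C7-C9 each drop to a single bond.

Position of the changed group: C1 is bonded to S4, so the group stands one atom away from the breaking bond, on an end of S4-C1. Each product is an open chain running from S4 through C1, C3, C9 and C7 to C8, with the thiocarbonyl at one end, the changed group on C1, and the two methyl groups on C8 at the other end.

Electronic energy and the gas phase apply to every barrier here; which barrier is the lower is said only for gaps over 1.0 kcal/mol; one set of geometries, from B3LYP-D3(BJ)/def2-SVP, serves both levels; the zero of both barriers is the reactant at its lowest located minimum.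

The dimethoxymethyl member comes to a barrier of 31.6 kcal/mol at M06-2X/def2-TZVP, the ethoxy member to one of 24.4 kcal/mol; the gap is 7.2 kcal/mol, and the lower barrier is the ethoxy member's.

At ωB97M-V/def2-TZVP, the dimethoxymethyl member has a barrier of 32.8 kcal/mol and the ethoxy member one of 25.4 kcal/mol: the two lie 7.4 kcal/mol apart, and the ethoxy member has the lower barrier.

Set against M06-2X/def2-TZVP, ωB97M-V/def2-TZVP moves the dimethoxymethyl member's barrier by +1.2 kcal/mol and the ethoxy member's by +1.0 kcal/mol; the gap, the ethoxy member's barrier less the dimethoxymethyl member's, goes from -7.2 kcal/mol to -7.4 kcal/mol: a move of 0.2 kcal/mol.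

Taking the counted pairs of the class together, 263 pairs of 242 reactions, the median size of a barrier's move is 1.2 kcal/mol, that of a gap's move 0.2 kcal/mol; 0.4 kcal/mol or less is the move of eight gaps in ten; counted over the 154 pairs whose gap is called at M06-2X/def2-TZVP: the same order at ωB97M-V/def2-TZVP in 148, the other order in none, too close to call in 6; this pair is among those counted.

For a further pair of this class, what the gap is at M06-2X/def2-TZVP serves as the estimate at ωB97M-V/def2-TZVP, and eight of ten stay within 0.4 kcal/mol of that; a single barrier is another matter: its median move, 1.2 kcal/mol, is at least twice the gap's, 0.2 kcal/mol; the 0.4 kcal/mol comes from the spread of the gaps' moves and says nothing of the error of either level.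

This pair's own move of the gap, 0.2 kcal/mol, lies within the 0.4 kcal/mol that covers eight cases of ten; the ethoxy member has the lower barrier at M06-2X/def2-TZVP and at ωB97M-V/def2-TZVP alike: the order holds.

How often such an estimate holds was counted on some computed cases of the class; for further cases it may hold less often.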